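Look at the reactant, `N#Cc1ccc([C@H:9]([O:6][CH:3]=[CH2:8])[CH:7]=[CH2:1])cc1`, and ask what sits on the reacting atoms. C9 carries three things: the ring with the cyano group at its far end, the oxygen O6, and the vinyl group C7-C1. O6 in turn bears a second vinyl group, C3-C8. Now read the product, `N#Cc1ccc(/[CH:9]=[CH:7]\[CH2:1][CH2:8][CH:3]=[O:6])cc1`. The bond C8-C1 forms and the bond O6-C9 breaks. C3-O6 rises to a double bond and C9-C7 rises to a double bond. C8-C3 drops to a single bond and C7-C1 drops to a single bond. What shape does the saddle point take? The reacting atoms form a ring of six atoms, in the boat form.

How high would you place it with no computer at hand? The forecaster reasoned that the aryl group on C9 should ease the breaking of the bond to oxygen, though it thought the cyano group would blunt that help. It expected the boat to lie above the chair, so its estimate would start from the unsubstituted chair, come down for the aryl group and go up for the boat. For the reaction energy, the forecaster argued that the new carbonyl group and the new carbon-carbon single bond should outweigh what is given up. It thought that conjugation of the new alkene with the ring would add to this, and that the cis alkene and the lost vinyl ether conjugation would take some of it back.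

Before any energy, fix the convention: barriers are counted from the reactant at its lowest located minimum; unless something else is named they are given in electronic energy, in the gas phase, at ωB97M-V/def2-TZVP//B3LYP-D3(BJ)/def2-SVP. For this saddle point the calculation finds a barrier in electronic energy above the reactant at its lowest located minimum at ωB97M-V/def2-TZVP//B3LYP-D3(BJ)/def2-SVP in the gas phase that comes to 36.8 kcal/mol. The blind forecast of 31.0 kcal/mol for the barrier in electronic energy above the reactant at its lowest located minimum at ωB97M-V/def2-TZVP//B3LYP-D3(BJ)/def2-SVP in the gas phase was 5.8 kcal/mol too low. On the energy of the whole step, the blind forecast of -20.0 kcal/mol for the reaction energy in electronic energy between the separate, relaxed molecules of the two sides at ωB97M-V/def2-TZVP//B3LYP-D3(BJ)/def2-SVP in the gas phase was 2.0 kcal/mol too low, which counts as a hit.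

Is that the only number you can quote for this saddle point? Walk through the kinds of energy. With zero-point energy, going from electronic energy to electronic energy with zero-point energy at B3LYP-D3(BJ)/def2-SVP in the gas phase lowers the barrier, counted from the reactant at its lowest located minimum, by 1.4 kcal/mol. Next, going from electronic energy to enthalpy at B3LYP-D3(BJ)/def2-SVP in the gas phase lowers the barrier, counted from the reactant at its lowest located minimum, by 1.7 kcal/mol. The free energy of activation is the free energy of the transition state minus that of the reactant, thermal and entropy terms included. Here you get a barrier in free energy (harmonic, 1 atm) above the reactant at its lowest located minimum at ωB97M-V/def2-TZVP//B3LYP-D3(BJ)/def2-SVP in the gas phase that comes to 36.1 kcal/mol. Treat the low modes after Grimme, and going from electronic energy to free energy (low modes after Grimme, 1 atm) at B3LYP-D3(BJ)/def2-SVP in the gas phase moves the barrier, counted from the reactant at its lowest located minimum, by 0.8 kcal/mol, which counts as about the same. For the other standard state you read a barrier in free energy (harmonic, 1 M) above the reactant at its lowest located minimum at ωB97M-V/def2-TZVP//B3LYP-D3(BJ)/def2-SVP in the gas phase that comes to 36.1 kcal/mol.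

And from where do you count? Start the count at the other zero and the same saddle point has a barrier in electronic energy above the minimum at the reactant end of the path at ωB97M-V/def2-TZVP//B3LYP-D3(BJ)/def2-SVP in the gas phase that comes to 32.0 kcal/mol.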